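`[CH:7]#[N+:4][S-:6].N#CC/[N:8]=[CH:3]/c1ccccc1>>N#CC[N:8]1[CH:7]=[N:4][S:6][C@H:3]1c1ccccc1`

`FC(F)[C:7]#[N+:4][S-:6].N#CC/[N:8]=[CH:3]/c1ccccc1>>N#CC[N:8]1[C:7](C(F)F)=[N:4][S:6][C@H:3]1c1ccccc1`

Taken from left to right as drawn, each of the two reactions is a 1,3-dipolar cycloaddition of a nitrile sulfide to an imine.

The hydrogen member and the difluoromethyl member share one partner on the left-hand side: the imine, with N8 double-bonded to C3, a phenyl ring on C3 and a cyanomethyl group on N8. The other partner in each is a nitrile sulfide, a chain of C7, N4 and S6, drawn with a triple bond C7-N4, a positive charge on N4 and a negative charge on S6. In both members the right-hand side is a single uncharged molecule built on a five-membered ring. Read round that ring, the atoms are N8, C7, N4, S6 and C3. Two bonds on the right-hand side are absent on the left: C7-N8 forms and S6-C3 forms. No pair of atoms bonded on the left comes apart on the right. C7-N4 is a triple bond on the left and a double bond on the right, and N8-C3 drops to a single bond. The charges on N4 and S6 are gone from the drawing. One group differs between the two reactions: the hydrogen member has a hydrogen on C7, and the difluoromethyl member has a difluoromethyl group there. On the left-hand side that group stands directly on C7, an atom whose bonds change, next to N4. On the right-hand side it stands on the same atom, now a ring carbon between N8 and N4.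

Lower means more negative or less positive, and a lower member is named only where the two differ by more than 1.0 kcal/mol; either member's reaction energy is a difference between the separate, relaxed molecules of the two sides: right-hand side less left-hand side; the same structures, optimised at B3LYP-D3(BJ)/def2-SVP, are used for both kinds of energy, and the harmonic frequencies come from that level; the level B3LYP-D3(BJ)/def2-SVP and the gas phase are common to the four reaction energies; in the free energies the temperature is 298.15 K and each molecule is an ideal gas at 1 atm; a product that is one molecule has less free motion than the two reactants had, and only the free energy counts that loss of entropy.

The hydrogen member's reaction energy in electronic energy amounts to -41.2 kcal/mol, the difluoromethyl member's to -47.4 kcal/mol, so that the difluoromethyl member lies 6.2 kcal/mol lower.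

The hydrogen member has a reaction energy of -25.3 kcal/mol in free energy, the difluoromethyl member one of -29.0 kcal/mol: a difference of 3.7 kcal/mol, and the difluoromethyl member lies lower.

The difference, the difluoromethyl member's reaction energy less the hydrogen member's, is itself a reaction energy: that of a formal exchange, the difluoromethyl member's reaction run forwards and the hydrogen member's run backwards.

Between electronic energy and free energy the shifts in reaction energy are +15.9 kcal/mol for the hydrogen member, +18.4 kcal/mol for the difluoromethyl member; the difference reads -6.2 kcal/mol in electronic energy and -3.7 kcal/mol in free energy and so changes by 2.5 kcal/mol.

The count for this class covers 71 pairs built from 58 reactions: 0.6 kcal/mol is the median size of a difference's change, 17.4 kcal/mol that of a reaction energy's shift; in eight pairs out of ten the change is 1.9 kcal/mol or less; a lower member can be named in electronic energy in 54 pairs: in free energy the same member is lower in 49, the other in none, and the call is too close in 5; the pairs counted for the class include this pair.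

For a pair of the class that was not counted, the difference in electronic energy serves as the estimate in free energy, to within 1.9 kcal/mol eight times out of ten; the ranking is kept in 49 of 54 ranked pairs; one reaction energy alone shifts by 17.4 kcal/mol in the median, at least double the 0.6 kcal/mol of a difference; whether the harmonic treatment is right in itself, these counts do not say.

This pair's own difference changes by 2.5 kcal/mol between the two settings, outside the rule's 1.9 kcal/mol; the difluoromethyl member stays the lower member, in electronic energy and in free energy.

How often such an estimate holds was counted on some computed cases of the class; for further cases it may hold less often.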